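How far along its path does the saddle point of this step lie, and where does that place it among the steps of its own class?

Let us begin with what the drawing offers, the groups on and beside the atoms that react: `C[N-:2][N+:4]#[C:7]c1ccc(F)cc1.N#C[C:8]#[CH:3]>>C[n:2]1[n:4][c:7](-c2ccc(F)cc2)[c:8](C#N)[cH:3]1`. In the left-hand molecule, `C[N-:2][N+:4]#[C:7]c1ccc(F)cc1`, a methyl group sits on N2, which carries the formal negative charge. N2 is bonded to N4, which carries the formal positive charge and bears no group of its own. N4 is joined by a triple bond to C7, and C7 bears a phenyl ring with a fluorine atom in the para position. In the right-hand molecule, `[CH:3]#[C:8]C#N`, C8 and C3 share a triple bond; C8 bears a cyano group and C3 bears a hydrogen atom. The reacting atoms therefore carry four groups between them: methyl, fluorophenyl, cyano and hydrogen, while N4 and its bare nitrogen stand between the methyl and fluorophenyl ends.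

The step drawn here, read from left to right, is a 1,3-dipolar cycloaddition of a nitrile imine to an alkyne.

The nitrile imine is thus the molecule with the chain N2, N4, C7, and the alkyne is the molecule with C8 and C3. Two bonds form. C7-C8 is a new bond, and it joins the carbon bearing the fluorophenyl ring to the carbon bearing the cyano group. N2-C3 is a new bond, and it joins the nitrogen bearing the methyl group to the carbon bearing the hydrogen atom. Nothing comes apart: N2 stays bonded to N4, N4 stays bonded to C7, and C8 stays bonded to C3. C7-N4 is drawn as a triple bond on the left and as a ring bond on the right, and the same goes for C8-C3.

The product is `C[n:2]1[cH:3][c:8](C#N)[c:7](-c2ccc(F)cc2)[n:4]1`, a pyrazole with a five-membered ring. Read round the ring, it runs N2, N4, C7, C8, C3 and back to N2. The methyl group stays on N2, the fluorophenyl ring on C7, the cyano group on C8 and the hydrogen atom on C3, and N4 still bears no group. The fluorophenyl and cyano groups now stand on neighbouring ring carbons. The formal charges of the left-hand molecule are gone from the drawing of the product.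

At B3LYP-D3(BJ)/def2-SVP in the gas phase: electronic energies, counted from the complex of the two partners; a bond's progress is the share made of its change in Wiberg bond order between the path's two ends. This step's barrier is 5.0 kcal/mol and its reaction energy -108.1 kcal/mol. The saddle point in numbers: C7-C8 2.59 Å (bond order 0.14) and N2-C3 2.19 Å (bond order 0.26). The 149 steps of its class, computed alike, have a median of 15% for how far the two forming bonds have come at the saddle point, and eight of ten lie between 13% and 17%; here it is 14% on the mean: this step lies at the lower edge of that span. Up to a reaction energy of -107.9 kcal/mol, their median, these steps make up the more downhill half, with saddle points at a median of 14%; the other half at 16%: in this class the two halves do not part clearly; this step is of the more downhill half. Its class beside two others computed alike, in the order of their median reaction energies; each gives that median and the median of how far the bonds have come at the saddle points: this step's class, 149 steps: -107.9 kcal/mol, 15%; a 1,3-dipolar cycloaddition of a sulfine (a thiocarbonyl oxide) to an alkene, 299 steps: -30.6 kcal/mol, 37%; a 1,5-electrocyclisation of a vinyldiazo compound to a 3H-pyrazole, 58 steps: -2.4 kcal/mol, 41%. At the more reliable ωB97M-V/def2-TZVP the median reaction energy for the 1,3-dipolar cycloaddition of a sulfine to an alkene would be about -27 kcal/mol in place of -30.6 kcal/mol. At ωB97M-V/def2-TZVP the median reaction energy for the 1,5-electrocyclisation of a vinyldiazo compound to a 3H-pyrazole would be about -9 kcal/mol in place of -2.4 kcal/mol.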